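What does "the barrier" of this step mean, given that one saddle point can be quoted as several correct numbers?

A ring of five atoms is where the bonds change in `Clc1ccc([N:4]=[N+:2]=[N-:3])cc1.CCO[C:9](C)=[CH2:7]>>CCO[C@@:9]1(C)[N:4](c2ccc(Cl)cc2)[N:2]=[N:3][CH2:7]1`. At the transition state the reacting atoms N4, N2, N3, C7 and C9 make up that ring. N4 is the azide nitrogen that bears the chlorophenyl ring, N3 is the terminal azide nitrogen, C9 carries the ethoxy and methyl groups, and C7 is the methylene end of the alkene. As drawn, from left to right, this step is a 1,3-dipolar cycloaddition of an azide to an alkene. Two bonds form, N4-C9 and N3-C7. C9-C7 drops to a single bond, and N4-N2 drops to a single bond. How high is the saddle point, in which kind of energy, and counted from where?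

Unless the sentence names something else, read every energy as electronic energy at ωB97M-V/def2-TZVP on geometries from B3LYP-D3(BJ)/def2-SVP in the gas phase and every barrier as measured from the separated molecules. On that footing the step has a barrier that comes to 20.3 kcal/mol above the separated molecules, in electronic energy at ωB97M-V/def2-TZVP//B3LYP-D3(BJ)/def2-SVP in the gas phase. Next on the ladder of energies comes a barrier that comes to 21.4 kcal/mol above the separated molecules, in electronic energy with zero-point energy at ωB97M-V/def2-TZVP//B3LYP-D3(BJ)/def2-SVP in the gas phase. Then comes a barrier that comes to 20.9 kcal/mol above the separated molecules, in enthalpy at ωB97M-V/def2-TZVP//B3LYP-D3(BJ)/def2-SVP in the gas phase.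

The free energy of activation is the free-energy difference between the transition state and the reactants in their chosen standard state. For this quantity the calculation places the step at a barrier that comes to 34.3 kcal/mol above the separated molecules, in free energy (harmonic, 1 atm) at ωB97M-V/def2-TZVP//B3LYP-D3(BJ)/def2-SVP in the gas phase. The treatment of the low vibrational modes is a choice of its own, and it leads to a barrier that comes to 35.4 kcal/mol above the separated molecules, in free energy (low modes after Grimme, 1 atm) at ωB97M-V/def2-TZVP//B3LYP-D3(BJ)/def2-SVP in the gas phase. The standard state is the last choice on the ladder. With that choice changed, the step has a barrier that comes to 32.4 kcal/mol above the separated molecules, in free energy (harmonic, 1 M) at ωB97M-V/def2-TZVP//B3LYP-D3(BJ)/def2-SVP in the gas phase. The same change, applied to the other treatment of the low modes, leaves a barrier that comes to 33.6 kcal/mol above the separated molecules, in free energy (low modes after Grimme, 1 M) at ωB97M-V/def2-TZVP//B3LYP-D3(BJ)/def2-SVP in the gas phase.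

Each count up to here began at the separated molecules. The two partners also form a complex, and that minimum at the reactant end of the path is a starting point of its own. Counted from there, the step has a barrier that comes to 23.3 kcal/mol above the complex of the two partners, in electronic energy at ωB97M-V/def2-TZVP//B3LYP-D3(BJ)/def2-SVP in the gas phase. The matching figure for the free energy is a barrier that comes to 27.8 kcal/mol above the complex of the two partners, in free energy (harmonic, 1 M) at ωB97M-V/def2-TZVP//B3LYP-D3(BJ)/def2-SVP in the gas phase. The distance between the two zeros can also be read at the level of the geometries. Counted from the complex of the two partners the barrier in electronic energy at B3LYP-D3(BJ)/def2-SVP in the gas phase is 5.4 kcal/mol higher than counted from the separated molecules. The depth of the complex is no sharp number here: in a double-zeta basis close partners borrow each other's basis functions, and that lowers both the complex and the transition state by a few kcal/mol against the separated molecules.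

The path ends at the ring `CCO[C@]1(C)CN=NN1c1ccc(Cl)cc1`. The step has a reaction energy of -20.5 kcal/mol between the minima at the two ends of the path, in electronic energy at B3LYP-D3(BJ)/def2-SVP in the gas phase. The path has a reaction energy of -25.7 kcal/mol between the minima at the two ends of the path, in electronic energy at ωB97M-V/def2-TZVP//B3LYP-D3(BJ)/def2-SVP in the gas phase.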